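`C[C:7](=O)[O:3]C[CH:1]=[C:4](C)C`

Which bonds have to be made and broken among C7, O3, C1 and C4 in `C[C:7](=O)[O:3]C[CH:1]=[C:4](C)C>>C[C:7](=O)[C:4](C)(C)[C@H:1]1C[O:3]1`, and how far is the barrier of this step corrected?

The steps classed with this one are steps that start from one molecule, taken from a public data set and computed anew; they share one pattern of bonds with it: a carbon-carbon bond forms, a carbon-oxygen bond forms, a carbon-oxygen bond breaks and a carbon-carbon double bond becomes a single bond. The sorting looks at the changing bonds and at which of them share an atom, at nothing beyond in the molecule; the members hold up to 10 non-hydrogen atoms.

C7-C4 forms, C1-O3 forms and C7-O3 breaks, while C1-C4 drops to a single bond. The reactant `C[C:7](=O)[O:3]C[CH:1]=[C:4](C)C` is an acetate ester. C7 is its carbonyl carbon, bearing a methyl group and the carbonyl oxygen. O3 is the ester oxygen, bonded to C7 on one side and to a methylene carbon on the other. That methylene carbon is bonded to C1, which carries one hydrogen and is one end of the carbon-carbon double bond. C4 is the other end and carries two methyl groups. C7, O3, C1 and C4 are the reacting atoms, and at the saddle point they form a ring of four atoms. The product `C[C:7](=O)[C:4](C)(C)[C@H:1]1C[O:3]1` is a ketone with a new three-membered ring of O3, C1 and the methylene carbon. C7 is now a ketone carbon bonded to C4, and C4 now bears C7, C1 and its two methyl groups. C1 now bears O3, and it is drawn as a stereocentre.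

B3LYP-D3(BJ)/def2-SVP, gas phase, for energies, geometries and harmonic frequencies alike; in this class one molecule passes through the saddle point, and both barriers count from the minimum at the reactant end of the path. A barrier with zero-point energy is the electronic barrier plus the change in the energy that vibrations retain at absolute zero. A correction of -1.6 kcal/mol leads from this step's barrier of 70.5 kcal/mol in electronic energy to 68.9 kcal/mol with zero-point energy. The class is counted over 120 steps: their median correction is -2.5 kcal/mol, and four in five of them fall between -3.4 kcal/mol and -1.7 kcal/mol; the step told here lies over that range. Taking 2.5 kcal/mol off the electronic barrier of each of these steps gave the one with zero-point energy to within 0.9 kcal/mol in at least four cases in five: the margin to keep. The rule's answer for this step is 68.0 kcal/mol, the calculated barrier 68.9 kcal/mol; they part by 0.9 kcal/mol: inside the margin; the margin is the greater distance from the median to an end of the range, so a step past the end nearer the median may still fall inside it.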